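Two bonds have to be made in `O=c1o[cH:9][c:2](C(F)(F)F)[cH:5][cH:8]1.CO[C:7]#[CH:3]>>CO[C:7]1=[CH:3][C@H:8]2C(=O)O[C@@H:9]1[C:2](C(F)(F)F)=[CH:5]2`: C8-C3 and C9-C7. As drawn, from left to right, this step is a Diels-Alder reaction of a 2-pyrone with an alkyne. The pyrone is a six-membered ring of five carbons and one oxygen. Its ring oxygen is bonded to C9 and to the carbonyl carbon, and that carbonyl carbon is bonded to C8. The remaining ring atoms run in the order C9, C2, C5, C8, with double bonds drawn at C2-C9 and C8-C5. C9, C5 and C8 each carry one hydrogen, and C2 carries the trifluoromethyl group. The alkyne is methoxyacetylene: C7 bears the methoxy group, C3 bears one hydrogen, and C3-C7 is drawn as a triple bond. The labels pair the ends of the two molecules. C8, the ring carbon bonded to the carbonyl carbon, is joined to C3, the alkyne carbon with the hydrogen. C9, the ring carbon bonded to the ring oxygen, is joined to C7, the alkyne carbon with the methoxy group. Four further bonds change order, and none breaks. C2-C9 drops to a single bond, C8-C5 drops to a single bond, C5-C2 rises to a double bond, and the triple bond C3-C7 drops to a double bond. The new ring in the product is the six-membered carbocycle of C8, C3, C7, C9, C2 and C5, and the ester link through the carbonyl carbon and the ring oxygen bridges it from C8 to C9. C8 now bears C3, C5, the carbonyl carbon and one hydrogen, and C9 now bears C7, C2, the ring oxygen and one hydrogen. Barriers from the separated molecules, in electronic energy, in the gas phase, on geometries optimised at B3LYP-D3(BJ)/def2-SVP. -1.0 kcal/mol: by so much this step's barrier moves from M06-2X/def2-TZVP, 22.3 kcal/mol, to ωB97M-V/def2-TZVP, 21.3 kcal/mol. Eight of ten of the 163 steps of its class computed alike show a move between -1.0 kcal/mol and -0.1 kcal/mol, with a median of -0.5 kcal/mol: this step lies at the lower edge of that span. A small median move, -0.5 kcal/mol: what counts on a next step of this class computed alike is the allowance, 0.5 kcal/mol around the barrier at M06-2X/def2-TZVP with the median added: it held in eight of ten or more of these steps. On this step itself 22.3 kcal/mol with the median added gives 21.8 kcal/mol, 0.5 kcal/mol from the 21.3 kcal/mol at ωB97M-V/def2-TZVP: within that allowance; taken as it is, the barrier at M06-2X/def2-TZVP misses that at ωB97M-V/def2-TZVP by 1.0 kcal/mol; this step is one of the 163 steps counted.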